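`CN1N[C:2](=O)[O:4][CH:1]=[CH:3]1`

Two bonds carry this rearrangement: C2-C3 forms and C2-O4 breaks. Beside them, C1-O4 rises to a double bond and C1-C3 drops to a single bond. The starting compound is `CN1N[C:2](=O)[O:4][CH:1]=[CH:3]1`, a six-membered ring in which the carbonyl carbon C2 is held between a nitrogen and the ring oxygen O4, and in which O4 is joined to the alkene carbon C1. The partner of C1 in the double bond, C3, bears the methylated nitrogen. The compound that results is `CN1N[C:2](=O)[CH:3]1[CH:1]=[O:4]`, a four-membered ring. In it C2 is attached to C3, and the atoms C1 and O4 stand outside the ring as an aldehyde group on C3. Read from the drawings alone, the acyl carbon moves from the oxygen end of the O4, C1, C3 unit to its carbon end. The reacting atoms C2, O4, C1 and C3 form a ring of four atoms at the transition state.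

The drawings leave several things open. Do C2-O4 and C2-C3 change in the same stretch of the path, or one and then the other? Where on the path does the transition state lie? How high is the barrier?

Two conventions are needed to follow the path. Throughout, by bond order is meant the Wiberg bond order in the IAO basis. Further, energies are given in electronic energy at B3LYP-D3(BJ)/def2-SVP in the gas phase, unless something else is named, and a barrier is counted from the minimum at the reactant end of the path.

The place to start is the reactant end of the stretch, where the matter of interest is how the old link from C2 to the oxygen and the distance from C2 to its future carbon partner stand. In the computed path, at 1% of the stretch of the path in which the bonds change the electronic energy at B3LYP-D3(BJ)/def2-SVP in the gas phase is 27.5 kcal/mol above the minimum at the reactant end of the path, with C2-C3 at 2.49 Å (bond order 0.01), C2-O4 at 1.47 Å (0.86).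

Attention then passes to the relative timing of the two events at C2. On this the calculation is explicit: along the path C2-C3 lags behind C2-O4. The two markers of progress locate this: C2-O4 reaches half of its change at 27% of the stretch of the path in which the bonds change, and C2-C3 reaches half of its change at 61% of that stretch.

The position of the saddle point is the next question. Here the transition state comes at 42% of that stretch, and at the transition state, C2-O4 is further along than C2-C3.

What remains to inspect is the product end of the stretch, where the same two contacts of C2 are to be read again. There, at 97% of the stretch of the path in which the bonds change the electronic energy at B3LYP-D3(BJ)/def2-SVP in the gas phase is 32.9 kcal/mol above the minimum at the reactant end of the path, with C2-C3 at 1.74 Å (bond order 0.76), C2-O4 at 2.54 Å (0.03).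

The height of the path is the last open question. The saddle point corresponds to a barrier of 63.8 kcal/mol in electronic energy above the minimum at the reactant end of the path at B3LYP-D3(BJ)/def2-SVP in the gas phase. A single-point evaluation on the same geometries yields a barrier of 64.8 kcal/mol in electronic energy above the minimum at the reactant end of the path at ωB97M-V/def2-TZVP//B3LYP-D3(BJ)/def2-SVP in the gas phase.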